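`C=C[N:3]=[N+:7]=[N-:1].CC(=O)c1ccc([C:9]#[CH:5])cc1`

Two bonds have to be made in this step, N3-C9 and N1-C5, and none is drawn as breaking: `C=C[N:3]=[N+:7]=[N-:1].CC(=O)c1ccc([C:9]#[CH:5])cc1>>C=C[n:3]1[n:7][n:1][cH:5][c:9]1-c1ccc(C(C)=O)cc1`. In the azide, N3 carries the vinyl group, N7 stands in the middle of the chain of three nitrogens and N1 is the terminal atom of that chain. In the alkyne, C9 carries the benzene ring, whose para position holds the acetyl group, and C5 is the terminal carbon with its hydrogen. Each new bond joins one end of the nitrogen chain to one end of the carbon-carbon triple bond: N3 meets C9, the carbon with the ring, and N1 meets C5. The product holds a five-membered ring of three nitrogens and two carbons. The ring atoms in order are N3, N7, N1, C5 and C9. N7-N1 and C9-C5 both stand in that ring, and the vinyl group stays on N3 and the benzene ring on C9. C5 keeps its hydrogen in the product, and the acetyl group stays on the benzene ring, para to C9.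

The step drawn here, read from left to right, is a 1,3-dipolar cycloaddition of an azide to an alkyne.

For all that comes next, unless something else is named, an energy here is an electronic energy at B3LYP-D3(BJ)/def2-SVP in the gas phase and a barrier is counted from the complex of the two partners. Throughout, by bond order is meant the Wiberg bond order in the IAO basis, by charge the IAO charge.

Where does the transition state lie? The transition state comes at 29% of the stretch of the path in which the bonds change. The atoms to look at there are N3 and C9, and N1 and C5: once 29% of the stretch of the path in which the bonds change lies behind, the electronic energy at B3LYP-D3(BJ)/def2-SVP in the gas phase has come to 19.3 kcal/mol above the complex of the two partners; N3-C9 measures 2.27 Å (bond order 0.23), N1-C5 measures 2.09 Å (0.34).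

How high is the barrier? The calculation gives a 19.3 kcal/mol barrier at B3LYP-D3(BJ)/def2-SVP in the gas phase, in electronic energy, above the complex of the two partners. Right beside it stands a 24.3 kcal/mol barrier at ωB97M-V/def2-TZVP//B3LYP-D3(BJ)/def2-SVP in the gas phase, in electronic energy, above the complex of the two partners.

Is the transition state early or late? Early or late is judged here by the bond orders: on average the two forming bonds have come 22% of their way at the transition state (early under 40%, late over 60%), which makes it early; the place on the way, in per cent of the stretch, is a second measure. The path runs in one stage.

Beyond the transition state, N3-C9 and N1-C5 are the bonds to look at: once 77% of the stretch of the path in which the bonds change lies behind, the electronic energy at B3LYP-D3(BJ)/def2-SVP in the gas phase has come to 22.2 kcal/mol below the complex of the two partners; N3-C9 measures 1.79 Å (bond order 0.84), N1-C5 measures 1.47 Å (1.13). From the point at 77% of that stretch the energy has 41.8 kcal/mol yet to fall to the minimum at the product end of the path. In the calculation, the step has a reaction energy of -64.0 kcal/mol at B3LYP-D3(BJ)/def2-SVP in the gas phase, in electronic energy, between the minima at the two ends of the path.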